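`O=[C:3]=[CH:5]Br.COCC[CH:7]=[O:8]`

Bromine sits on C5 of the ketene `O=[C:3]=[CH:5]Br`, and C3 next to it carries the doubly bonded oxygen. The aldehyde `COCC[CH:7]=[O:8]` has a hydrogen and a methoxyethyl chain on C7, with O8 doubly bonded to that carbon. C5-C7 forms and C3-O8 forms. C5-C3 drops to a single bond, and C7-O8 drops to a single bond. The product `COCC[C@H]1OC(=O)[C@@H]1Br` is a four-membered lactone.

The forecaster pictured O8 attacking C3 and C5 closing onto C7. The forecaster reasoned that the bromine should pull electron density from the ketene and make C3 more electrophilic. It reasoned that this should ease the climb. It also expected a cost on the other side: the aldehyde oxygen should be a weak nucleophile, and reaching the cyclic arrangement should take geometric distortion. For the overall balance, the forecaster argued that two pi bonds would be traded for two sigma bonds, one of them a strong ester carbon-oxygen bond. It reasoned that this exchange should be favourable, and that the four-membered ring should take part of the gain back.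

Now for the climb itself. For the numbers that follow, energies are given in electronic energy at ωB97M-V/def2-TZVP//B3LYP-D3(BJ)/def2-SVP in the gas phase, unless something else is named, and a barrier is counted from the separated molecules. The calculation finds a barrier of 16.2 kcal/mol in electronic energy above the separated molecules at ωB97M-V/def2-TZVP//B3LYP-D3(BJ)/def2-SVP in the gas phase. The blind forecast of 30.0 kcal/mol for the barrier in electronic energy above the separated molecules at ωB97M-V/def2-TZVP//B3LYP-D3(BJ)/def2-SVP in the gas phase lies 13.8 kcal/mol over the calculated value. Going all the way to the lactone, the computed balance is a reaction energy of -38.6 kcal/mol in electronic energy between the separate, relaxed molecules of the two sides at ωB97M-V/def2-TZVP//B3LYP-D3(BJ)/def2-SVP in the gas phase. On that overall balance, the blind forecast of -28.0 kcal/mol for the reaction energy in electronic energy between the separate, relaxed molecules of the two sides at ωB97M-V/def2-TZVP//B3LYP-D3(BJ)/def2-SVP in the gas phase lies 10.6 kcal/mol over the calculated value.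

That one saddle point carries several honest numbers, and I take them one kind of energy at a time, starting from the bare electronic figure above. Next comes a barrier of 18.2 kcal/mol in electronic energy with zero-point energy above the separated molecules at ωB97M-V/def2-TZVP//B3LYP-D3(BJ)/def2-SVP in the gas phase. The enthalpy of activation is the heat it takes, at constant pressure, to bring the separated molecules up to the saddle point. Here the calculation has a barrier of 17.4 kcal/mol in enthalpy above the separated molecules at ωB97M-V/def2-TZVP//B3LYP-D3(BJ)/def2-SVP in the gas phase. The step to free energy brings a barrier of 30.9 kcal/mol in free energy (harmonic, 1 atm) above the separated molecules at ωB97M-V/def2-TZVP//B3LYP-D3(BJ)/def2-SVP in the gas phase. The treatment of the low modes gives a barrier of 31.8 kcal/mol in free energy (low modes after Grimme, 1 atm) above the separated molecules at ωB97M-V/def2-TZVP//B3LYP-D3(BJ)/def2-SVP in the gas phase. A change of standard state leaves a barrier of 29.1 kcal/mol in free energy (harmonic, 1 M) above the separated molecules at ωB97M-V/def2-TZVP//B3LYP-D3(BJ)/def2-SVP in the gas phase, and a barrier of 29.9 kcal/mol in free energy (low modes after Grimme, 1 M) above the separated molecules at ωB97M-V/def2-TZVP//B3LYP-D3(BJ)/def2-SVP in the gas phase.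

Now the method changes while the geometries stay put. The barrier in electronic energy above the separated molecules in the gas phase, always with the saddle point and the minima on both sides as optimised at B3LYP-D3(BJ)/def2-SVP, comes to 10.8 kcal/mol at B3LYP-D3(BJ)/def2-SVP, 14.3 kcal/mol at B3LYP-D3(BJ)/def2-TZVP, 17.5 kcal/mol at M06-2X/def2-TZVP, 8.9 kcal/mol at PBE0-D3(BJ)/def2-SVP and 16.2 kcal/mol at ωB97M-V/def2-TZVP. Taken one at a time, in electronic energy in the gas phase, the change from B3LYP-D3(BJ)/def2-SVP to B3LYP-D3(BJ)/def2-TZVP//B3LYP-D3(BJ)/def2-SVP raises the barrier, counted from the separated molecules, by 3.5 kcal/mol. In electronic energy in the gas phase, the change from B3LYP-D3(BJ)/def2-SVP to M06-2X/def2-TZVP//B3LYP-D3(BJ)/def2-SVP raises the barrier, counted from the separated molecules, by 6.8 kcal/mol, and in electronic energy in the gas phase, the change from B3LYP-D3(BJ)/def2-SVP to PBE0-D3(BJ)/def2-SVP//B3LYP-D3(BJ)/def2-SVP lowers the barrier, counted from the separated molecules, by 1.9 kcal/mol.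

Solvent comes last. Going from the gas phase to a conductor-like polarizable continuum model of acetonitrile at B3LYP-D3(BJ)/def2-SVP, in electronic energy, moves the barrier, counted from the separated molecules, by 0.4 kcal/mol, which counts as about the same, and going from the gas phase to the SMD (solvation model based on density) continuum model of acetonitrile at B3LYP-D3(BJ)/def2-SVP, in electronic energy, lowers the barrier, counted from the separated molecules, by 1.5 kcal/mol. For the second solvent, going from the gas phase to a conductor-like polarizable continuum model of toluene at B3LYP-D3(BJ)/def2-SVP, in electronic energy, moves the barrier, counted from the separated molecules, by 0.1 kcal/mol, which counts as about the same, and going from the gas phase to the SMD (solvation model based on density) continuum model of toluene at B3LYP-D3(BJ)/def2-SVP, in electronic energy, moves the barrier, counted from the separated molecules, by 0.5 kcal/mol, which counts as about the same.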